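Start with what sits on the reacting atoms. The nitrone `[CH2:9]=[N+:1]([O-:5])CC` carries an ethyl group on its nitrogen N1, and that same nitrogen holds the oxygen O5 and, by a double bond, the methylene end C9. As drawn, N1 has a formal positive charge and O5 a formal negative one. C9 bears two hydrogens and nothing else. The partner `[N:3]#[C:4]c1ncco1` is a nitrile: its cyano group, C4 triple-bonded to N3, hangs on an oxazole ring, at the ring carbon that stands between the ring oxygen and the ring nitrogen. N3 carries no substituent at all, and C4 has the oxazole ring as its one other neighbour. With labels on the reacting atoms, the reaction is `CC[N+:1](=[CH2:9])[O-:5].c1coc([C:4]#[N:3])n1>>CC[N:1]1[CH2:9][N:3]=[C:4](c2ncco2)[O:5]1`. As drawn, from left to right, this step is a 1,3-dipolar cycloaddition of a nitrone to a nitrile.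

Two bonds form. C9-N3 is a new bond from the methylene end of the nitrone to the nitrile nitrogen. O5-C4 is a new bond from the nitrone oxygen to the nitrile carbon. C9-N1 drops to a single bond. N3-C4, a triple bond in the nitrile, is a double bond in the product. Nothing is lost from either molecule, and the ethyl group and the oxazole ring stay as drawn. The product has a new five-membered ring of N1, C9, N3, C4 and O5, with no formal charges: C9 now stands between two nitrogens, and C4 bears the oxazole ring, O5 and its double bond to N3.

Counted from the separated molecules: electronic energies, gas phase, geometries from B3LYP-D3(BJ)/def2-SVP throughout. Between B3LYP/def2-SVP and B3LYP-D3(BJ)/def2-SVP this step's barrier moves by -6.1 kcal/mol: from 13.7 kcal/mol to 7.6 kcal/mol. Of its class 36 steps are computed alike: for them that move has a median of -6.6 kcal/mol, and eight of ten lie between -7.4 kcal/mol and -5.7 kcal/mol: this step lies inside that span. For a next step of this class computed alike: add the class's median to the barrier at B3LYP/def2-SVP and allow for 0.9 kcal/mol: in eight of ten or more of these steps the sum lay that near the barrier at B3LYP-D3(BJ)/def2-SVP. On this step itself 13.7 kcal/mol with the median added gives 7.1 kcal/mol, 0.5 kcal/mol from the 7.6 kcal/mol at B3LYP-D3(BJ)/def2-SVP: within that allowance; without the median added the miss is 6.1 kcal/mol; this step is one of the 36 steps counted.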